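Read from the labelled structures, `c1coc([C:5]2=[CH:1][C@@H:4]3O[C@H:9]2[CH:2]=[CH:8]3)n1>>o1[cH:9][cH:2][cH:8][cH:4]1.c1coc([C:5]#[CH:1])n1` asks for two bonds to be broken, C9-C5 and C4-C1, and for none to be made between atoms that are unbonded in the reactant. The step drawn here, read from left to right, is a retro-Diels-Alder loss of an alkyne from a 7-oxanorbornadiene to a furan. The reactant is a bicyclic ether. Its two bridgehead carbons, C4 and C9, each bear one hydrogen and are linked by three bridges: a single oxygen atom, the pair C1 and C5 joined by a double bond, and the pair C2 and C8 joined by a double bond. The atoms C4, C1, C5, C9, C2 and C8 make up a six-membered carbocycle. The oxygen spans this ring between C4 and C9, which gives two five-membered rings that each contain oxygen. C1, C2 and C8 each carry one hydrogen. The one substituent stands on C5: an oxazole ring, attached through the carbon that lies between its oxygen and its nitrogen. C9-C5 joins a bridgehead to this substituted alkene carbon, and C4-C1 joins the other bridgehead to the alkene carbon that bears hydrogen. Once these two bonds are broken, the skeleton is in two pieces. C9-C2 and C8-C4 each rise to a double bond, C2-C8 drops to a single bond, and C1-C5 rises to a triple bond. Neither carbon-oxygen bond at the bridge is among the bonds that change, and neither is any bond of the oxazole ring. New in the products are a furan ring, with the bridging oxygen now a ring atom between C4 and C9, and a terminal alkyne, in which C5 bears the oxazole ring and C1 bears its hydrogen. Counted from the reactant at its lowest located minimum; in this class one molecule passes through the saddle point; all at B3LYP-D3(BJ)/def2-SVP, geometries and harmonic frequencies too, as an ideal gas at 298.15 K and 1 atm. A Gibbs free energy of activation adds to the electronic barrier the changes in zero-point energy, thermal enthalpy and, times minus the temperature, entropy. 35.8 kcal/mol in electronic energy, 32.4 kcal/mol in free energy: a correction of -3.4 kcal/mol. The entropy term alone comes to -1.3 kcal/mol: a single molecule keeps its translation and nearly all its rotation on the way to the saddle point. Over 196 counted reactions of the class: a median of -3.8 kcal/mol, -4.4 kcal/mol to -3.0 kcal/mol for four in five; here it lies inside that range. What to try on a further reaction of the class: take off 3.8 kcal/mol, allow a margin of 0.8 kcal/mol; at least four cases in five stayed inside that. What the median correction gives here, 32.0 kcal/mol, misses the computed 32.4 kcal/mol by 0.4 kcal/mol: inside the margin.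

How often such an estimate holds was counted on some computed cases of the class; for further cases it may hold less often.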